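`Cl[c:5]1o[cH:8][cH:9][cH:6]1.C1CC1[CH:3]=[O:4]`

Six atoms form the ring in which the bonds change: C5, C6, C9 and C8 of the furan `Cl[c:5]1[cH:6][cH:9][cH:8]o1`, and C3 and O4 of the aldehyde `[O:4]=[CH:3]C1CC1`. C5 carries the chlorine atom and C3 carries the cyclopropyl group. Two bonds form, C5-C3 and C8-O4. Within the furan, C5-C6 drops to a single bond, C9-C8 drops to a single bond, and C6-C9 rises to a double bond; C3-O4 drops to a single bond. The product `Cl[C@@:5]12[CH:6]=[CH:9][C@@H:8]([O:4][C@H:3]1C1CC1)O2` is bicyclic, with the furan oxygen bridging C5 and C8, and the transition state is endo. How high is the saddle point, and what does the answer depend on? A convention comes first: barriers are counted from the separated molecules; unless something else is named they are given in electronic energy, in the gas phase, at ωB97M-V/def2-TZVP//B3LYP-D3(BJ)/def2-SVP. For this cycloaddition the calculation finds a barrier in electronic energy above the separated molecules at ωB97M-V/def2-TZVP//B3LYP-D3(BJ)/def2-SVP in the gas phase that comes to 26.8 kcal/mol.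

The kind of energy is the next choice to make. As a start, going from electronic energy to electronic energy with zero-point energy at B3LYP-D3(BJ)/def2-SVP in the gas phase raises the barrier, counted from the separated molecules, by 1.3 kcal/mol. Beyond that, going from electronic energy to enthalpy at B3LYP-D3(BJ)/def2-SVP in the gas phase moves the barrier, counted from the separated molecules, by 0.5 kcal/mol, which counts as about the same. What does the free energy do to the same saddle point? In the harmonic treatment, going from electronic energy to free energy (harmonic, 1 atm) at B3LYP-D3(BJ)/def2-SVP in the gas phase raises the barrier, counted from the separated molecules, by 14.8 kcal/mol. Soft vibrations can be handled in another way. In the treatment after Grimme the entropy of each vibration is interpolated between that of a harmonic oscillator and that of a free rotor, leaning toward the rotor as the vibration softens, while zero-point energy and enthalpy remain harmonic. With this treatment, going from electronic energy to free energy (low modes after Grimme, 1 atm) at B3LYP-D3(BJ)/def2-SVP in the gas phase raises the barrier, counted from the separated molecules, by 15.1 kcal/mol. The standard state is still open, and going from electronic energy to free energy (low modes after Grimme, 1 M) at B3LYP-D3(BJ)/def2-SVP in the gas phase raises the barrier, counted from the separated molecules, by 13.2 kcal/mol. With the energies of the convention, the same saddle point has a barrier in free energy (low modes after Grimme, 1 M) above the separated molecules at ωB97M-V/def2-TZVP//B3LYP-D3(BJ)/def2-SVP in the gas phase that comes to 40.0 kcal/mol.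

From where is the barrier counted? A second starting point is available for the same saddle point. The computed result is then a barrier in electronic energy above the complex of the two partners at ωB97M-V/def2-TZVP//B3LYP-D3(BJ)/def2-SVP in the gas phase that comes to 30.8 kcal/mol. How far apart do the two starting points lie when the level of the geometry is used? There, counted from the complex of the two partners the barrier in electronic energy at B3LYP-D3(BJ)/def2-SVP in the gas phase is 5.8 kcal/mol higher than counted from the separated molecules. The depth of the complex is no sharp number here: in a double-zeta basis close partners borrow each other's basis functions, and that lowers both the complex and the transition state by a few kcal/mol against the separated molecules.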